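`C[C:6](=[O:10])[CH:2]=[C:4]=[O:5].CCO[C:7]#[CH:1]`

Two bonds, O10-C7 and C4-C1, are what you look for in `C[C:6](=[O:10])[CH:2]=[C:4]=[O:5].CCO[C:7]#[CH:1]>>CCO[c:7]1[o:10][c:6](C)[cH:2][c:4](=[O:5])[cH:1]1`. The step drawn here, read from left to right, is a [4+2] cycloaddition of an alpha-oxoketene with an alkyne to a 4H-pyran-4-one.

What do you start from? On the left you have two molecules. In the ketene, C4 carries O5 by one double bond and C2 by another; C2 bears one hydrogen and an acetyl group, whose carbonyl carbon C6 holds the methyl group and O10. In the alkyne, a triple bond joins C7 and C1, with an ethoxy group on C7 and one hydrogen on C1.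

And what do you end with? On the right stands one molecule, a six-membered ring with one oxygen in it. O10 is that ring oxygen, and the new bond O10-C7 joins it to the carbon bearing the ethoxy group. The new bond C4-C1 joins the ketene carbon to the alkyne carbon bearing the hydrogen. O5 stands outside the ring as a carbonyl oxygen on C4.

What is gone? No atom leaves its partner, and no bond is lost outright. Written with localised double bonds, O10-C6 drops to a single bond, C2-C4 drops to a single bond, C6-C2 rises to a double bond, and the triple bond C7-C1 becomes a double bond.

The geometries come from B3LYP-D3(BJ)/def2-SVP and stay the same at both levels; by reaction energy is meant the difference between the separate, relaxed molecules of the two sides; the comparison is of electronic energies in the gas phase. This step's reaction energy reads -69.1 kcal/mol at B3LYP/def2-SVP and -75.0 kcal/mol at B3LYP-D3(BJ)/def2-SVP: the reaction energy shifts by -5.9 kcal/mol. For this class (277 counted steps), the shift has a median of -6.0 kcal/mol, eight of ten from -7.2 kcal/mol to -4.8 kcal/mol; this step, one of those counted, lies inside that span. As to a further step of the class, the class's rule gives that step's reaction energy at B3LYP-D3(BJ)/def2-SVP as the one at B3LYP/def2-SVP less 6.0 kcal/mol, give or take 1.2 kcal/mol, as far as that span reaches from the median; that margin is on the change of level alone. On this step: -69.1 kcal/mol less 6.0 kcal/mol gives -75.1 kcal/mol; the calculation at B3LYP-D3(BJ)/def2-SVP has -75.0 kcal/mol, a gap of 0.1 kcal/mol, inside the margin.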